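`FC(F)(F)[C:1]1=[CH:5][CH2:3][N:9]=[N:8][C@@H:7]1c1ccccc1`

Notes to self on this one. The trifluoromethyl group sits on C1, and C1 is double-bonded to C5. The phenyl group sits on C7, right next to C1, and C7 also carries one hydrogen. C3 is a plain methylene between C5 and N9. N8 and N9 are joined by a double bond, with N8 bonded to C7. The ring as drawn is six-membered.

Drawn out, with labels: `FC(F)(F)[C:1]1=[CH:5][CH2:3][N:9]=[N:8][C@@H:7]1c1ccccc1>>FC(F)(F)/[C:1]([CH:5]=[CH2:3])=[CH:7]/c1ccccc1.[N:9]#[N:8]`. As drawn, from left to right, this step is a retro-Diels-Alder loss of dinitrogen from a 3,6-dihydropyridazine to a diene.

Reading the bonds off the two sides: C3-N9 and C7-N8 break, C3-C5 and C1-C7 rise to double bonds, and C5-C1 drops to a single bond. N8-N9 becomes the triple bond of dinitrogen.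

What should the structures lead one to expect? The forecaster reasoned that the ring would pass through one cyclic transition state with no intermediate. It reasoned that dinitrogen and a conjugated diene should make the step strongly exothermic, so the transition state should still look like the ring and lie early. The phenyl group should spread out any radical or cationic character at C7, while the simple methylene C3 would get no such help. C7-N8 would therefore lead and C3-N9 would follow within the same stage. The forecaster reasoned that such a ring should be fragile, and it guessed the barrier on those grounds.

Now the path itself, from the reactant end. Energies are given in electronic energy at B3LYP-D3(BJ)/def2-SVP in the gas phase, unless something else is named, and a barrier is counted from the minimum at the reactant end of the path. By bond order is meant the Wiberg bond order in the IAO basis, by charge the IAO charge.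

Look at C3-N9 and C7-N8: at 2% of the stretch of the path in which the bonds change the electronic energy at B3LYP-D3(BJ)/def2-SVP in the gas phase is 3.2 kcal/mol above the minimum at the reactant end of the path, with C3-N9 at 1.53 Å (bond order 0.91), C7-N8 at 1.61 Å (0.84).

Where does the transition state lie? The transition state lies at 30% of the stretch of the path in which the bonds change. The blind forecast that the transition state would be early holds: judged by how far the bond changes have come, the transition state is early. As for the shape of the path, the forecast that the path would run in one stage holds: the path runs in one stage.

The climb to that saddle point is a barrier in electronic energy above the minimum at the reactant end of the path at ωB97M-V/def2-TZVP//B3LYP-D3(BJ)/def2-SVP in the gas phase that comes to 13.0 kcal/mol. The same saddle point carries a barrier in electronic energy above the minimum at the reactant end of the path at B3LYP-D3(BJ)/def2-SVP in the gas phase that comes to 9.4 kcal/mol. The blind forecast of 28.0 kcal/mol for the barrier in electronic energy above the minimum at the reactant end of the path at B3LYP-D3(BJ)/def2-SVP in the gas phase was 18.6 kcal/mol too high.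

Do C7-N8 and C3-N9 change together or one after the other? C7-N8 reaches half of its change at 34% of the stretch of the path in which the bonds change, and C3-N9 reaches half of its change at 40% of that stretch. The blind forecast that C7-N8 would change before C3-N9 along the path has the numbers leaning in its favour: they put C7-N8 ahead, though not by enough on every measure for a firm call.

Next stop, the same two bonds, C3-N9 and C7-N8: at 73% of the stretch of the path in which the bonds change the electronic energy at B3LYP-D3(BJ)/def2-SVP in the gas phase is 8.1 kcal/mol below the minimum at the reactant end of the path, with C3-N9 at 2.26 Å (bond order 0.13), C7-N8 at 2.32 Å (0.11).

At 73% of that stretch the path is not yet at its end: the energy there lies 24.1 kcal/mol above the minimum at the product end of the path. The step as a whole has a reaction energy in electronic energy between the minima at the two ends of the path at B3LYP-D3(BJ)/def2-SVP in the gas phase that comes to -32.2 kcal/mol.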